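`FC(F)(F)/[CH:4]=[CH:1]/[CH:6]=[CH2:7].CNC(=O)[CH:5]=[CH2:8]`

At the bench I start with what sits on the carbons that have to bond, and here that is quick to see. Each diene is a chain of four carbons, C4, C1, C6 and C7, with a methylene end at C7 and one group on the other end, C4. The partner never changes: it is the acrylamide `[CH2:8]=[CH:5]C(=O)NC`, whose alkene carbons are C5 and C8. C5 carries the amide carbonyl and C8 is a methylene end.

Two bonds must form: C7-C8 closes one end and C4-C5 closes the other. C6-C1 rises to a double bond. C7-C6 drops to a single bond, C1-C4 drops to a single bond and C8-C5 drops to a single bond. For the trifluoromethyl member the whole change is drawn as `FC(F)(F)/[CH:4]=[CH:1]/[CH:6]=[CH2:7].CNC(=O)[CH:5]=[CH2:8]>>CNC(=O)[C@H:5]1[C@@H:4](C(F)(F)F)[CH:1]=[CH:6][CH2:7][CH2:8]1`. At the transition state the reacting atoms form a ring of six atoms. The product is a ring of six carbons with one double bond left in it, and the group and the amide stand on neighbouring ring carbons, C4 and C5.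

That puts the group that varies directly on a reacting carbon, and the new C4-C5 bond joins the carbon bearing that group to the carbon bearing the amide. The four dienes are the trifluoromethyl member `[CH2:7]=[CH:6]/[CH:1]=[CH:4]/C(F)(F)F`, the fluoro member `[CH2:7]=[CH:6]/[CH:1]=[CH:4]/F`, the methyl member `[CH2:7]=[CH:6]/[CH:1]=[CH:4]/C` and the nitro member `[CH2:7]=[CH:6]/[CH:1]=[CH:4]/[N+](=O)[O-]`. Sorted by the atom attached to C4, they fall into three groups: carbon in the trifluoromethyl and methyl members, fluorine in the fluoro member, and nitrogen in the nitro member. The trifluoromethyl group has three fluorines on its carbon, and the methyl group has three hydrogens. Only the nitro group bears formal charges, plus on nitrogen and minus on one oxygen.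

From the structures alone, the forecaster reasoned that the acrylamide was a mildly electron-poor partner and that a diene richer in electrons would react more easily. The forecaster expected that the methyl group would donate electrons and give the methyl member the lowest barrier. The forecaster judged that the fluoro group would leave its diene a little less reactive than the methyl diene. The forecaster thought that the trifluoromethyl group would withdraw electrons and offer no help through conjugation, and that this member would sit highest. The nitro group should also withdraw electrons, and the forecaster argued that this alone would lift the barrier. The forecaster reasoned that conjugation with the diene would more than offset the lost reactivity and would place the nitro member below the fluoro member and above the methyl member.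

Now to the calculation, where the level is ωB97M-V/def2-TZVP//B3LYP-D3(BJ)/def2-SVP in the gas phase and the energies are given in electronic energy, unless something else is named; a barrier is counted from the separated molecules. Concerning the four barriers, the blind forecast that the barriers would rise in the order the methyl member, the nitro member, the fluoro member and the trifluoromethyl member does not hold: in rising order of the barrier in electronic energy above the separated molecules at ωB97M-V/def2-TZVP//B3LYP-D3(BJ)/def2-SVP in the gas phase: the nitro member, 13.1 kcal/mol; the trifluoromethyl member, 15.3 kcal/mol; the fluoro member, 16.5 kcal/mol; the methyl member, 17.6 kcal/mol. Across the four dienes the calculation finds a range of 4.5 kcal/mol between the lowest and the highest value of the barrier in electronic energy above the separated molecules at ωB97M-V/def2-TZVP//B3LYP-D3(BJ)/def2-SVP in the gas phase in the series.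

With the barriers in hand, I want to see the saddle points themselves, and the simple thing to check is the distance across each new bond. The optimised structures have 2.10 Å for C7-C8 and 2.42 Å for C4-C5 at the transition state of the trifluoromethyl member, and 2.13 Å for C7-C8 and 2.41 Å for C4-C5 at the transition state of the fluoro member. The two remaining dienes give 2.10 Å for C7-C8 and 2.45 Å for C4-C5 at the transition state of the methyl member, and 2.10 Å for C7-C8 and 2.43 Å for C4-C5 at the transition state of the nitro member.

Distance is one measure of a new bond; for the other, the bond orders are of Wiberg's kind, in the IAO basis, at B3LYP-D3(BJ)/def2-SVP. How far have the new bonds come at the saddle point? The two forming bonds have made 36% of their change in bond order on average at the transition state of the trifluoromethyl member, while the two forming bonds have made 34% of their change in bond order on average at the transition state of the fluoro member. The two forming bonds have made 36% of their change in bond order on average at the transition state of the methyl member, while the two forming bonds have made 34% of their change in bond order on average at the transition state of the nitro member. The transition state is early in all four members.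

How evenly do the two bonds change? The calculation has a synchronicity of 0.79 at the transition state of the trifluoromethyl member and a synchronicity of 0.77 at the transition state of the fluoro member. Next come a synchronicity of 0.76 at the transition state of the methyl member and a synchronicity of 0.74 at the transition state of the nitro member.

Now the overall reaction energies, from the two starting molecules to the ring product. In rising order of the reaction energy in electronic energy between the separate, relaxed molecules of the two sides at ωB97M-V/def2-TZVP//B3LYP-D3(BJ)/def2-SVP in the gas phase: the fluoro member, -48.6 kcal/mol, and the nitro member, -48.2 kcal/mol, about the same; the trifluoromethyl member, -46.1 kcal/mol; the methyl member, -44.1 kcal/mol. Does the reaction energy go along with the barrier here? Among the four members, in four of the five pairs that differ in both, the lower barrier in electronic energy above the separated molecules at ωB97M-V/def2-TZVP//B3LYP-D3(BJ)/def2-SVP in the gas phase goes with the lower reaction energy between the separate, relaxed molecules of the two sides, in the other one with the higher; in one further pair the barrier differs though the reaction energy does not.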